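Start with what sits around the reacting atoms in `CC(C)C[C:9]([C:8](C)=[C:4](C)[CH3:5])=[O:6]`. The carbonyl carbon C9 carries O6 and an isobutyl group. Its neighbour C8 carries a methyl group and a double bond to C4. C4 carries two methyl groups, and you will see that C5 is one of them, with H5 on it.

Now take the whole step: `CC(C)C[C:9]([C:8](C)=[C:4](C)[CH3:5])=[O:6]>>CC(C)C/[C:9](=[C:8](\C)[C:4](C)=[CH2:5])[OH:6]`.

The step drawn here, read from left to right, is a [1,5] sigmatropic shift of hydrogen from a methyl group, cis to the carbonyl group, to the oxygen of an enone or enal, giving a dienol.

Which bonds must change? H5-O6 forms and H5-C5 breaks. C5-C4 rises to a double bond and C8-C9 rises to a double bond, while C4-C8 drops to a single bond and C9-O6 drops to a single bond.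

How high should the climb be? The forecaster pictured the hydrogen travelling in one concerted event. It reasoned that the carbonyl would have to turn O6 toward the methyl group on C4, at a small conformational cost. It thought the transition state would need a partly planar ring, with the hydrogen bridging a carbon and an oxygen that start apart. The forecaster expected the alkyl groups to stabilise the developing dienol character slightly, and it expected them to push against planarity. The substituents would then lower the barrier only a little.

And the product? The forecaster reasoned that the enone would trade a strong carbon-oxygen double bond and a carbon-hydrogen bond for an oxygen-hydrogen bond and a new carbon-carbon double bond. It expected conjugation in the new diene to recover part of that cost, but it reasoned that the terminal methylene would be less stabilised. It expected the dienol to lie above the enone.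

The level is ωB97M-V/def2-TZVP//B3LYP-D3(BJ)/def2-SVP in the gas phase, the energies are given in electronic energy and a barrier is counted from the reactant at its lowest located minimum, unless something else is named.

So how high is the saddle point? The calculation finds a 29.2 kcal/mol barrier at ωB97M-V/def2-TZVP//B3LYP-D3(BJ)/def2-SVP in the gas phase, in electronic energy, above the reactant at its lowest located minimum.

The blind forecast of 35.0 kcal/mol for the barrier in electronic energy above the reactant at its lowest located minimum at ωB97M-V/def2-TZVP//B3LYP-D3(BJ)/def2-SVP in the gas phase came out 5.8 kcal/mol too high.

Is that the only number you can call the barrier? Go through the kinds of energy one by one. The first correction brings you to a 26.4 kcal/mol barrier at ωB97M-V/def2-TZVP//B3LYP-D3(BJ)/def2-SVP in the gas phase, in electronic energy with zero-point energy, above the reactant at its lowest located minimum.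

The enthalpy of activation is the enthalpy of the transition state minus that of the reactant, which means the electronic energy plus the zero-point and thermal energies of each.

Here you get a 25.8 kcal/mol barrier at ωB97M-V/def2-TZVP//B3LYP-D3(BJ)/def2-SVP in the gas phase, in enthalpy, above the reactant at its lowest located minimum. Next on the ladder comes a 27.4 kcal/mol barrier at ωB97M-V/def2-TZVP//B3LYP-D3(BJ)/def2-SVP in the gas phase, in free energy (harmonic, 1 atm), above the reactant at its lowest located minimum. A different handling of the soft vibrations leaves you with a 27.1 kcal/mol barrier at ωB97M-V/def2-TZVP//B3LYP-D3(BJ)/def2-SVP in the gas phase, in free energy (low modes after Grimme, 1 atm), above the reactant at its lowest located minimum. And the standard state? The two treatments give a 27.4 kcal/mol barrier at ωB97M-V/def2-TZVP//B3LYP-D3(BJ)/def2-SVP in the gas phase, in free energy (harmonic, 1 M), above the reactant at its lowest located minimum and a 27.1 kcal/mol barrier at ωB97M-V/def2-TZVP//B3LYP-D3(BJ)/def2-SVP in the gas phase, in free energy (low modes after Grimme, 1 M), above the reactant at its lowest located minimum.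

Now keep the geometries and vary the method: the barrier in electronic energy above the reactant at its lowest located minimum in the gas phase, always with the saddle point and the minima on both sides as optimised at B3LYP-D3(BJ)/def2-SVP, comes to 26.5 kcal/mol at B3LYP-D3(BJ)/def2-SVP, 30.6 kcal/mol at B3LYP/6-31G(d), 27.1 kcal/mol at B3LYP-D3(BJ)/def2-TZVP, 25.0 kcal/mol at PBE0-D3(BJ)/def2-SVP and 29.2 kcal/mol at ωB97M-V/def2-TZVP.

What does each move away from the geometry's own method do? In electronic energy in the gas phase, the change from B3LYP-D3(BJ)/def2-SVP to B3LYP-D3(BJ)/def2-TZVP//B3LYP-D3(BJ)/def2-SVP moves the barrier, counted from the reactant at its lowest located minimum, by 0.6 kcal/mol: the two values count as about the same. Then, in electronic energy in the gas phase, the change from B3LYP-D3(BJ)/def2-SVP to PBE0-D3(BJ)/def2-SVP//B3LYP-D3(BJ)/def2-SVP lowers the barrier, counted from the reactant at its lowest located minimum, by 1.5 kcal/mol. Finally, in electronic energy in the gas phase, the change from B3LYP-D3(BJ)/def2-SVP to B3LYP/6-31G(d)//B3LYP-D3(BJ)/def2-SVP raises the barrier, counted from the reactant at its lowest located minimum, by 4.1 kcal/mol.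

Where does the step lead? The path closes with a 9.4 kcal/mol reaction energy at ωB97M-V/def2-TZVP//B3LYP-D3(BJ)/def2-SVP in the gas phase, in electronic energy, between the minima at the two ends of the path. The geometry's own method gives a 10.0 kcal/mol reaction energy at B3LYP-D3(BJ)/def2-SVP in the gas phase, in electronic energy, between the minima at the two ends of the path. You also get a 9.1 kcal/mol reaction energy at ωB97M-V/def2-TZVP//B3LYP-D3(BJ)/def2-SVP in the gas phase, in electronic energy, between the reactant and the product, each at its lowest located minimum.

The blind forecast of 10.0 kcal/mol for the reaction energy in electronic energy between the reactant and the product, each at its lowest located minimum at ωB97M-V/def2-TZVP//B3LYP-D3(BJ)/def2-SVP in the gas phase came out 0.9 kcal/mol too high, which counts as a hit.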